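Look at the ring with me before anything else. The reactant `[N:1]1=[CH:6][O:4][CH2:8][CH2:3]1` is a five-membered ring. N1 is doubly bonded to C6, and C6 carries one hydrogen and the ring oxygen O4. O4 is joined to the methylene carbon C8, C8 to the methylene carbon C3, and C3 returns to N1. No substituent other than hydrogen sits on any ring atom. What comes out? Formaldehyde, `[O:4]=[CH2:8]`, and a fragment drawn with a positive nitrogen and a negative carbon, `[N+:1](=[CH-:6])=[CH2:3]`. To get there, C6-O4 breaks and C8-C3 breaks. C8-O4 rises to a double bond, and C3-N1 rises to a double bond.

What would you say with the drawings alone? A forecaster who saw only the structures reasoned that both products should be much less stable than the closed ring. It reasoned that the charge-separated fragment has no substituent to stabilise it, so the step should run strongly uphill. From this it expected a high barrier, and it expected a late transition state with both breaking bonds already much stretched. On the sequence, the forecaster argued that the lone pair on N1 could support a developing positive centre at C6 while O4 would take up the negative charge. It therefore expected C6-O4 to change before C8-C3. The forecaster pictured a path through one transition state that would run in two stages, carbon-oxygen rupture and then carbon-carbon rupture.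

Now walk along the computed path with me. Two conventions come with us. For the energies, what follows is electronic energy at B3LYP-D3(BJ)/def2-SVP in the gas phase wherever nothing else is named, with each barrier counted from the minimum at the reactant end of the path. For the bonds, the bond orders are of Wiberg's kind, in the IAO basis.

Where do the two breaking bonds stand on the way up? Keep your eye on both lengths and both bond orders: 24% into the stretch of the path in which the bonds change, the electronic energy at B3LYP-D3(BJ)/def2-SVP in the gas phase stands at 41.4 kcal/mol above the minimum at the reactant end of the path; C6-O4 is 1.84 Å long (bond order 0.70), C8-C3 is 1.76 Å long (0.88).

Next, go to the top of the profile and look at the same two bonds again. There, 65% into that stretch the energy stands at 71.6 kcal/mol; C6-O4 is 2.30 Å long (bond order 0.20), C8-C3 is 2.25 Å long (0.34).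

How high is that top? The path itself has a 71.6 kcal/mol barrier in electronic energy above the minimum at the reactant end of the path at B3LYP-D3(BJ)/def2-SVP in the gas phase. A single-point energy on the same geometries yields a 79.3 kcal/mol barrier in electronic energy above the minimum at the reactant end of the path at ωB97M-V/def2-TZVP//B3LYP-D3(BJ)/def2-SVP in the gas phase. As to the height, the blind forecast of 60.0 kcal/mol for the barrier in electronic energy above the minimum at the reactant end of the path at B3LYP-D3(BJ)/def2-SVP in the gas phase lies 11.6 kcal/mol under the calculated value.

And where on the path does the top sit? The blind forecast that the transition state would be late holds: judged by how far the bond changes have come, the transition state is late.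

Now the sequence of the two ruptures. You can locate each bond by its midpoint: C6-O4 reaches half of its change at 36% of the stretch of the path in which the bonds change, and C8-C3 reaches half of its change at 53% of that stretch. The blind forecast that C6-O4 would change before C8-C3 along the path has the numbers leaning in its favour: they put C6-O4 ahead, though not by enough on every measure for a firm call.

What remains is the shape of the path as a whole, and on that the forecast that the path would run in two stages does not hold: the path runs in one stage.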